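`COC(=O)O[C:9]1=[CH:7][CH:8]=[CH:6][C@@H:4]1[SiH:3](C)C`

Take Si3-C9, the bond to be made, and Si3-C4, the bond to be broken, in this reaction: `COC(=O)O[C:9]1=[CH:7][CH:8]=[CH:6][C@@H:4]1[SiH:3](C)C>>COC(=O)O[C@@:9]1([SiH:3](C)C)[CH:7]=[CH:8][CH:6]=[CH:4]1`. What do you have on the left? You have a five-membered ring of C9, C7, C8, C6 and C4. C9 carries the methyl carbonate group through its oxygen, and it is double-bonded to C7. C8 is double-bonded to C6. C4 is the one saturated ring carbon, and it carries a hydrogen and the dimethylsilyl group.

Where does the silyl group go? Look at the right-hand side: silicon now stands on C9. C4 and C9 are neighbours in the ring, and they stay bonded to each other, so the group passes from one ring carbon to the next. Nothing leaves the molecule, and nothing joins it: reactant and product are isomers. Silicon keeps its hydrogen and its two methyl groups, and the carbonate group stays on C9.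

What happens to the double bonds? Walk the ring from C4: C4-C6 rises to a double bond, C8-C6 drops to a single bond, C7-C8 rises to a double bond, and C9-C7 drops to a single bond. Count it up, and you have one bond that forms, one bond that breaks and four ring bonds that change order. The ring as drawn is still five-membered on the right and still holds two double bonds. C9 is now the saturated ring carbon, bearing both the carbonate oxygen and the silicon, and C4 bears its hydrogen and sits in a double bond.

So how high is the pass between these two isomers? No structure was relaxed in a solvent: each number there rests on single points at the gas-phase geometries and is set against the gas phase; energies are electronic, at B3LYP-D3(BJ)/def2-SVP, the barrier counted from the minimum at the reactant end of the path; 0.5 kcal/mol or less counts as about the same. For the passage of silicon from C4 to C9, the calculation finds a barrier of 17.2 kcal/mol in the gas phase. For acetonitrile, the conductor-like model raises the barrier by 0.6 kcal/mol; SMD raises it by 0.6 kcal/mol. For toluene, the conductor-like model raises the barrier by 0.3 kcal/mol; SMD raises it by 0.5 kcal/mol: both count as about the same as in the gas phase. In the conductor-like model the barrier comes out about the same in acetonitrile and in toluene: 0.3 kcal/mol apart. The charges are IAO charges. The labelled atoms are the ring carbons C4, C6, C7, C8 and C9 and the silicon Si3, and the bonds that change at them are Si3-C9, Si3-C4, C4-C6, C7-C8, C9-C7 and C8-C6. The labelled atoms bear 0.20 e less charge, whatever its sign, at the transition state than at the reactant end of the path. Take 100 steps computed alike whose labelled atoms bear over 0.10 e less charge, signs aside, at the transition state: acetonitrile in the conductor-like model lowers the barrier in 31 of them, leaves it about the same in 35 and raises it in 34; this step is among the 34 with the higher barrier; in SMD acetonitrile raises this step's barrier.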